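`COC(=O)c1ccc([SiH2:7][C:4](C)=[O:1])cc1`

The reactant carries a silicon atom, Si7, with two hydrogens and a benzene ring, and the ring bears an ester group para to Si7. Si7 is bonded to C4, which holds a methyl group and is doubly bonded to O1. The step as drawn is `COC(=O)c1ccc([SiH2:7][C:4](C)=[O:1])cc1>>COC(=O)c1ccc([SiH2:7][O:1][C:4]C)cc1`. As drawn, from left to right, this step is a 1,2-shift of silicon from carbon to oxygen in an acylsilane. Si7-O1 forms and Si7-C4 breaks in the same step, and C4-O1 drops to a single bond.

The forecaster reasoned that the product would be a carbene eased by a lone pair of O1 donating into the empty orbital on C4. It thought the silicon-carbon bond would be relatively weak and the new silicon-oxygen bond very strong. The forecaster expected the lost carbonyl double bond and the new carbene centre to cost much more than that silicon-oxygen bond would return, so the step should be uphill. The forecaster pictured silicon bridging C4 and O1 in the transition state. It expected silicon to bridge with ease, and it expected the barrier to stand a small extra cost above the product.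

The next question is how high the saddle point stands, and the answer depends on what is counted. Energies are given in electronic energy at ωB97M-V/def2-TZVP//B3LYP-D3(BJ)/def2-SVP in the gas phase, unless something else is named, and a barrier is counted from the reactant at its lowest located minimum. The calculation gives a 27.3 kcal/mol barrier in electronic energy above the reactant at its lowest located minimum at ωB97M-V/def2-TZVP//B3LYP-D3(BJ)/def2-SVP in the gas phase. The blind forecast of 30.0 kcal/mol for the barrier in electronic energy above the reactant at its lowest located minimum at ωB97M-V/def2-TZVP//B3LYP-D3(BJ)/def2-SVP in the gas phase came out 2.7 kcal/mol too high.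

The kind of energy comes next. The zero-point correction yields a 26.5 kcal/mol barrier in electronic energy with zero-point energy above the reactant at its lowest located minimum at ωB97M-V/def2-TZVP//B3LYP-D3(BJ)/def2-SVP in the gas phase. Passing to enthalpy yields a 26.1 kcal/mol barrier in enthalpy above the reactant at its lowest located minimum at ωB97M-V/def2-TZVP//B3LYP-D3(BJ)/def2-SVP in the gas phase. Free energy brings a 27.0 kcal/mol barrier in free energy (harmonic, 1 atm) above the reactant at its lowest located minimum at ωB97M-V/def2-TZVP//B3LYP-D3(BJ)/def2-SVP in the gas phase. Treating the low modes after Grimme brings a 26.8 kcal/mol barrier in free energy (low modes after Grimme, 1 atm) above the reactant at its lowest located minimum at ωB97M-V/def2-TZVP//B3LYP-D3(BJ)/def2-SVP in the gas phase. The standard state of a dissolved species fixes the reference concentration at which its free energy is counted. The molar standard state gives a 27.0 kcal/mol barrier in free energy (harmonic, 1 M) above the reactant at its lowest located minimum at ωB97M-V/def2-TZVP//B3LYP-D3(BJ)/def2-SVP in the gas phase and a 26.8 kcal/mol barrier in free energy (low modes after Grimme, 1 M) above the reactant at its lowest located minimum at ωB97M-V/def2-TZVP//B3LYP-D3(BJ)/def2-SVP in the gas phase. The same passage can be made at the level of the geometry. Going from electronic energy to enthalpy at B3LYP-D3(BJ)/def2-SVP in the gas phase lowers the barrier, counted from the reactant at its lowest located minimum, by 1.2 kcal/mol. Going from electronic energy to free energy (harmonic, 1 atm) at B3LYP-D3(BJ)/def2-SVP in the gas phase moves the barrier, counted from the reactant at its lowest located minimum, by 0.3 kcal/mol, which counts as about the same.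

The geometries can also be kept while the method changes. The barrier in electronic energy above the reactant at its lowest located minimum in the gas phase, always with the saddle point and the minima on both sides as optimised at B3LYP-D3(BJ)/def2-SVP, comes to 35.0 kcal/mol at B3LYP-D3(BJ)/def2-SVP, 34.6 kcal/mol at PBE0-D3(BJ)/def2-SVP, 34.7 kcal/mol at ωB97X-D/6-311+G(d,p) and 27.3 kcal/mol at ωB97M-V/def2-TZVP. Set against B3LYP-D3(BJ)/def2-SVP, PBE0-D3(BJ)/def2-SVP//B3LYP-D3(BJ)/def2-SVP moves the barrier, counted from the reactant at its lowest located minimum, by 0.4 kcal/mol, which counts as about the same, both in electronic energy in the gas phase. Set against B3LYP-D3(BJ)/def2-SVP, ωB97X-D/6-311+G(d,p)//B3LYP-D3(BJ)/def2-SVP moves the barrier, counted from the reactant at its lowest located minimum, by 0.3 kcal/mol, which counts as about the same, both in electronic energy in the gas phase.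

What remains is where the step leads. The path ends with a reaction energy of 26.0 kcal/mol in electronic energy between the minima at the two ends of the path at ωB97M-V/def2-TZVP//B3LYP-D3(BJ)/def2-SVP in the gas phase. The geometry's own level has a reaction energy of 32.1 kcal/mol in electronic energy between the minima at the two ends of the path at B3LYP-D3(BJ)/def2-SVP in the gas phase. The two sides as relaxed molecules have a reaction energy of 26.2 kcal/mol in electronic energy between the separate, relaxed molecules of the two sides at ωB97M-V/def2-TZVP//B3LYP-D3(BJ)/def2-SVP in the gas phase. The blind forecast of 22.0 kcal/mol for the reaction energy in electronic energy between the separate, relaxed molecules of the two sides at ωB97M-V/def2-TZVP//B3LYP-D3(BJ)/def2-SVP in the gas phase came out 4.2 kcal/mol too low.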